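Three groups stand at or beside the reacting atoms of `C/[N:6]=[C:7](\c1cccc([N+](=O)[O-])c1)[N:3]=[N+:5]=[N-:1]`. C7 carries a phenyl ring, and that ring bears a nitro group at a meta position relative to C7. C7 also carries the azide group through N3, and it is joined to N6 by a double bond. N6 bears a methyl group and, as drawn, no other substituent. The azide group is an unbranched chain of three nitrogen atoms, N3, N5 and N1, in which N5 carries a formal positive charge and N1 a formal negative charge. The reacting atoms thus make up an open chain of five, running N6, C7, N3, N5, N1, with N6 and N1 as its two ends. One molecule goes over into one molecule, and no atom is gained or lost.

The two ends of the chain join: the new bond N6-N1 forms. No bond breaks, and every link of the chain remains in the ring. With the ring written in localised double bonds, C7-N3 gains double-bond character and N6-C7 and N3-N5 each drop to a single bond in the same step.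

The product, `C[n:6]1[n:1][n:5][n:3][c:7]1-c1cccc([N+](=O)[O-])c1`, is a five-membered ring of four nitrogen atoms and one carbon atom. The methyl group stays on N6, now a ring atom bonded to C7 and N1. The nitrophenyl group stays on C7, the one carbon of the ring, and the nitro group keeps its meta position on the phenyl ring. N3 and N5 carry no substituent; N3 stands next to C7, and N5 stands between N3 and N1. The formal charges on N5 and N1 are gone in the drawn product, and the nitro group keeps its own pair of formal charges.

As drawn, this reaction is an azide-tetrazole ring closure; a card of that class is counted over 34 such reactions that we have computed ourselves, each with a path that joins its two ends; all of them start from an N-methylimidoyl azide. Energies are electronic energies at ωB97M-V/def2-TZVP//B3LYP-D3(BJ)/def2-SVP in the gas phase; a barrier counts from the minimum at the reactant end of the path. From 13.6 kcal/mol to 14.0 kcal/mol run the middle eight tenths of the card's barriers; the median of all is 13.8 kcal/mol. Tried on its own members, each left out in turn, the median of the others misses the calculated barrier by 0.2 kcal/mol on the mean; 100% of these estimates lie within two kcal/mol. This reaction's own estimate, made without it, is 13.8 kcal/mol. The calculation gives a barrier of 13.8 kcal/mol. Against the card's middle eight tenths this barrier lies inside the span. The estimate came out exactly right, to the tenth; the card's mean error is 0.2 kcal/mol. At the saddle point, for N6-N1 eight of ten of the card's reactions have 2.18 Å to 2.20 Å, the card estimates 2.19 Å, and the calculation gives 2.19 Å. As judged by how far its bonds have changed, the saddle point is early.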